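`C/[C:5](N)=[C:2](N)/[N:8]=[C:6](\C)N`

A: Both reactions share the same skeleton. In each, a chain runs from C5 through C2 and N8 to C6, every one of the three carbons bears an amino group, and C6 carries a methyl group as well. Between reactant and product the C6-C5 bond forms and a four-membered ring results. The methyl member is `C/[C:5](N)=[C:2](N)/[N:8]=[C:6](\C)N>>C[C:5]1(N)[C:2](N)=[N:8][C:6]1(C)N`.

B: And the other one?

A: The hydrogen member is `C/[C:6](N)=[N:8]\[C:2](N)=[CH:5]/N>>C[C:6]1(N)[N:8]=[C:2](N)[CH:5]1N`. The single change is the group on C5, methyl or hydrogen.

B: C5 is an atom that receives the new bond. The change sits directly on a reacting atom. What else is redrawn?

A: C2-C5 drops to a single bond, C2-N8 rises to a double bond, and C6-N8 drops to a single bond. At the saddle point the reacting atoms form a ring of four atoms in both members.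

B: Then my questions. How high is each barrier? How long is the new bond at the saddle point? What charge does C5 carry there? What does the ring closure come to in energy?

A: The conventions come ahead of any energy: barriers are counted from the reactant as the data set optimised it on its own; unless something else is named they are given in electronic energy, in the gas phase, at B3LYP-D3/TZVP. The energies are the RGD1 data set's own, at B3LYP-D3/TZVP; the set assigned each saddle point to its reaction with a trained classifier and reports no path followed from any of them at a DFT level; bond orders and charges are ours, at B3LYP-D3(BJ)/def2-SVP on the data set's geometries.

B: Now the barriers.

A: On the two barriers, from the hydrogen member to the methyl member the barrier in electronic energy at B3LYP-D3/TZVP in the gas phase (above the reactant as the data set optimised it on its own) goes down by 1.2 kcal/mol, from 36.5 kcal/mol to 35.3 kcal/mol.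

B: The substituent stands on C5. The bond to ask about is C6-C5.

A: A word on the analysis: the bond orders are of Wiberg's kind, in the IAO basis and the charges are IAO charges, at B3LYP-D3(BJ)/def2-SVP on the data set's geometries. For that bond and its other carbon, the two members are about the same in the C6-C5 distance and the charge on C6, all at the transition state.

B: And C5 itself, the atom that bears the varied group?

A: For this atom, the charge on C5 at the transition state of the methyl member, -0.03 e, is more positive than that at the transition state of the hydrogen member, -0.21 e.

B: Where does the saddle point lie between the two sides?

A: According to the computed bond orders, the transition state is central in both members.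

B: That leaves the energy of the ring closure.

A: For the two sides of the step, the reaction energy in electronic energy at B3LYP-D3/TZVP in the gas phase (between the molecules of the two sides, each as the data set optimised it on its own) for the hydrogen member, 7.8 kcal/mol, and that for the methyl member, 8.4 kcal/mol, are about the same.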